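We begin at the reactant end of the path, with every bond of the five-membered ring in place. Let us put the step on the board: `C[Si](C)(C)Oc1ccc(-[c:9]2[n:3][s:7][c:2](=O)[o:1]2)s1>>C[Si](C)(C)Oc1ccc([C:9]#[N+:3][S-:7])s1.O=[C:2]=[O:1]`. As drawn, from left to right, this step is a loss of carbon dioxide from a 1,3,4-oxathiazol-2-one to a nitrile sulfide.

Take the left side atom by atom. The ring runs C9, N3, S7, C2, O1 and back to C9, so O1 sits between C2 and C9, and S7 sits between N3 and C2. C2 carries an exocyclic oxygen as a carbonyl group. C9 carries a thiophene ring, and the thiophene bears a trimethylsilyloxy group on the other carbon next to its sulfur.

On the right side the ring is gone and two molecules stand there. One is carbon dioxide, built from C2, O1 and the exocyclic oxygen. The other keeps the thiophene and holds the chain C9, N3, S7, with a triple bond drawn between C9 and N3, a positive charge on N3 and a negative charge on S7. N3 keeps both of its neighbours, C9 and S7.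

Two bonds break, C9-O1 and S7-C2. C2-O1 rises to a double bond. What stays open for us is how the path gets from left to right: where its highest point lies, how high that point stands, and how the two breaking bonds divide the change between them.

For our numbers, what follows is electronic energy at B3LYP-D3(BJ)/def2-SVP in the gas phase wherever nothing else is named, with each barrier counted from the minimum at the reactant end of the path. As for the bonds, the bond orders are of Wiberg's kind, in the IAO basis.

We look at C9-O1 and S7-C2 in the ring. At 3% of the stretch of the path in which the bonds change the electronic energy at B3LYP-D3(BJ)/def2-SVP in the gas phase is 10.2 kcal/mol above the minimum at the reactant end of the path, with C9-O1 at 1.48 Å (bond order 0.92), S7-C2 at 1.84 Å (0.97).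

Where does the transition state lie? The transition state comes at 46% of the stretch of the path in which the bonds change.

How high does that saddle point stand? The calculation gives a 33.0 kcal/mol barrier in electronic energy above the minimum at the reactant end of the path at B3LYP-D3(BJ)/def2-SVP in the gas phase. Beside it stands a 40.2 kcal/mol barrier in electronic energy above the minimum at the reactant end of the path at ωB97M-V/def2-TZVP//B3LYP-D3(BJ)/def2-SVP in the gas phase.

How far have the two breaking bonds come there? The two breaking bonds have made 59% of their change in bond order at the transition state, on average: by that measure (under 40% early, over 60% late) it is central; where it lies on the way, in per cent of the stretch, is another measure.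

Do C9-O1 and S7-C2 change together or one after the other? Along the path C9-O1 changes before S7-C2.

Where does each of them reach its midpoint? C9-O1 is half changed at 30% of the stretch of the path in which the bonds change, and S7-C2 is half changed at 50% of that stretch. The path runs in one stage.

We return to C9-O1 and S7-C2 in the ring. At 74% of the stretch of the path in which the bonds change the electronic energy at B3LYP-D3(BJ)/def2-SVP in the gas phase is 26.4 kcal/mol above the minimum at the reactant end of the path, with C9-O1 at 2.35 Å (bond order 0.05), S7-C2 at 2.42 Å (0.27). The point at 74% of that stretch is not the path's end: its energy stands 18.3 kcal/mol above the minimum at the product end of the path. For the whole step we have a reaction energy in electronic energy between the minima at the two ends of the path at B3LYP-D3(BJ)/def2-SVP in the gas phase that comes to 8.1 kcal/mol. With the geometries unchanged, a better level, ωB97M-V/def2-TZVP, gives this step a reaction energy of +17.7 kcal/mol.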